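`[H]/[N:1]=[CH:7]/[NH2:8].O=C(O)[C-:2]=[NH2+:6]`

Let us draw the ring on the board before anything else. Five atoms carry the change: C2, C7, N1, H6 and N6. N6 is bonded to C2, C7 is bonded to N1, and H6 sits on N6 at the start. The two partners are `[H]/[N:1]=[CH:7]/[NH2:8]` and `O=C(O)[C-:2]=[NH2+:6]`, and what we want to reach is `[H]/[N:6]=[C:2](\C(=O)O)[CH:7]([NH2:1])[NH2:8]`.

Now we read the bonds off the drawings. C7-C2 forms and joins the two molecules. N1-H6 forms. N6-H6 breaks. C7-N1 is drawn double in the reactant and drops to a single bond in the product. As drawn, C2 bears the negative formal charge and N6 the positive one, and neither charge is left in the product. The acid group stays on C2 throughout, and the amino nitrogen N8 stays on C7.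

So we have a hydrogen that changes its nitrogen and a carbon-carbon link that closes the gap on the other side of the ring. What do we want to know? Where along the path does the transition state lie? How high is it? Does H6 leave N6 and arrive at N1 in one motion, or does one of these two events wait for the other? And where do the atoms stand at the product end?

Two conventions go in the corner of the board. For the energies, the level is B3LYP-D3(BJ)/def2-SVP in the gas phase and the energies are given in electronic energy, unless something else is named; a barrier is counted from the complex of the two partners. For the bonds, the bond orders are of Wiberg's kind, in the IAO basis.

We begin with the top of the profile and ask where it sits. The calculation gives that the transition state lies at 17% of the stretch of the path in which the bonds change. Let us look at H6 between its two nitrogens there, and at the gap between the two carbons: at 17% of the stretch of the path in which the bonds change the electronic energy at B3LYP-D3(BJ)/def2-SVP in the gas phase is 22.0 kcal/mol above the complex of the two partners, with C7-C2 at 2.34 Å (bond order 0.26), N1-H6 at 1.28 Å (0.45), N6-H6 at 1.30 Å (0.45).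

For the height of the climb the calculation gives a barrier of 22.0 kcal/mol in electronic energy above the complex of the two partners at B3LYP-D3(BJ)/def2-SVP in the gas phase. On the same geometries, the second method gives a barrier of 23.8 kcal/mol in electronic energy above the complex of the two partners at ωB97M-V/def2-TZVP//B3LYP-D3(BJ)/def2-SVP in the gas phase.

Next comes the question about the hydrogen. We have two bonds to H6 on the board, one to be lost and one to be made, and we asked how they are timed against each other. By the calculation, along the path N6-H6 and N1-H6 change together.

What remains is the product end of the path. There we look at the same three distances again: the carbon-carbon link, the hydrogen on its new nitrogen, and the distance back to the old one. We also ask where the energy now stands against our starting complex. The calculation finds that at 98% of the stretch of the path in which the bonds change the electronic energy at B3LYP-D3(BJ)/def2-SVP in the gas phase is -4.8 kcal/mol above the complex of the two partners, with C7-C2 at 1.67 Å (bond order 0.87), N1-H6 at 1.02 Å (0.88), N6-H6 at 2.06 Å (0.04).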